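`CCOC(=O)c1cc([C@H]2OC[C:3](=[O:2])[C@@H]2Cl)oc1C.[RuH2:4]<-1<-2(<-[P](CC[NH:6]2CC[P]1(C(C)C)C(C)C)(C(C)C)C(C)C)<-[C-]#[O+]`

The furan ring with its ethyl ester and methyl group, the five-membered ring with its chlorine, and the pincer on Ru4 appear on both sides of the step. The step in full reads `CCOC(=O)c1cc([C@H]2OC[C:3](=[O:2])[C@@H]2Cl)oc1C.[RuH2:4]<-1<-2(<-[P](CC[NH:6]2CC[P]1(C(C)C)C(C)C)(C(C)C)C(C)C)<-[C-]#[O+]>>CCOC(=O)c1cc([C@H]2OC[C@H:3]([O-:2])[C@@H]2Cl)oc1C.[RuH+:4]<-1<-2(<-[P](C(C)C)(CC[NH:6]1CC[P]2(C(C)C)C(C)C)C(C)C)<-[C-]#[O+]`. The step is the shift of a hydride from a pincer complex of ruthenium to a carbonyl group, as far as the ion pair. In the drawing an arrow marks a bond for which the ligand gives both electrons. The geometries and energies were produced by OrbMol v2 (a neural network potential). What sits on the metal? The ligands on Ru4 at the start include carbon monoxide and an amine pincer with two diisopropylphosphino arms. Beside H4, another hydride sits on Ru4. The acceptor is the ketone of the five-membered ring, with C3 bonded to O2 and to the carbon bearing chlorine. At the start the two drawn molecules make up a single complex. As drawn, C3-H4 forms while Ru4-H4 breaks.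

The forecaster was given the structures, the type of step, the method and a remark on the start, but no number. The forecaster began at the metal, where it judged that the hydrides opposite each other pushed hard on one another through Ru4 and left H4 unusually loose and very hydridic. It reasoned that the carbon monoxide drew some density away, but that the electron-rich phosphine arms and the amine more than made up for this. It rated the ketone as a good acceptor too, with the chlorine on the neighbouring carbon lowering the acceptor orbital and stabilising the growing alkoxide, the ring oxygen adding a weaker pull, and the open face of the ring only slightly limited by the isopropyl groups. It expected H6 to stay on N6 and to hydrogen-bond to O2, guiding the carbonyl in and holding charge as it built. The forecaster reasoned that separating charge without any surroundings cost energy, which lifted the barrier somewhat above what donor and acceptor alone suggested while leaving it modest. Weighing a strong hydride and an activated ketone against an uphill, charge-separating product, it expected a central to slightly early saddle point, with C3-H4 still long and Ru4-H4 somewhat stretched.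

The calculation gives the following answer. OrbMol v2 was fitted to ωB97M-V/def2-TZVPD; a small network taught at this level on similar steps corrected the electronic energies. Zero-point energy is not part of the electronic energies, while a hydrogen moves in this step. Barriers are counted from the starting form, in gas-phase electronic energy. The path crosses a saddle point 5.6 kcal/mol above the start. The barrier is counted from one arrangement and conformer of the partners, and a lower one is not ruled out. On the barrier the forecaster named 9.0 kcal/mol, which is 3.4 kcal/mol too high. The end lies at 0.6 kcal/mol against the start, which counts as level.

The geometry comes next. C3-H4 stands at 1.66 Å at the transition state, and Ru4-H4 is 1.76 Å at the transition state. The guess for C3-H4 at the saddle, 1.60 Å, lay 0.06 Å too short. The guess for Ru4-H4 in the transition state, 1.83 Å, proved 0.07 Å too long. O2···H6 is 1.99 Å in the transition structure, and N6-H6 is 1.03 Å at the transition state. O2-C3 is 1.23 Å in the transition structure, and Ru4-N6 is 2.19 Å at the saddle point. The angles at H4 and H6 complete the picture. At the saddle point the angle Ru4-H4-C3 comes to 143°, and at the saddle point the angle N6-H6-O2 comes to 144°.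

The drawing of the end carries a negative charge on O2 and a positive charge on Ru4, which keeps its other hydride. It is not drawn, but at the end H4 is still held by Ru4 as well. At the end H6 is still on N6 and holds O2, and the two ions lie together as a pair. No bond lengths are given for the start and the end, as too few were checked.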